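A: Read the reactant as drawn, `CC(O[N:2]=[O:8])C(C)[OH:1]`. Two neighbouring carbons of the chain each bear a methyl group; one carries a hydroxyl group, O1 with H1, the other an oxygen that holds the nitroso unit, N2 doubly bonded to O8.

B: And the product?

A: `CC1O[N:2]([OH:8])[O:1]C1C`. O1 is now attached to N2, and a five-membered ring stands in the drawn product: two carbons, two oxygens, one nitrogen. The former H1 sits on O8, outside that ring.

B: Then list the changes.

A: O1-N2 forms and O8-H1 forms, while O1-H1 breaks. N2-O8 drops to a single bond.

B: Which atoms take part at the saddle point?

A: O1, H1, O8 and N2; there the reacting atoms form a ring of four atoms.

B: Everything happens in the same step, then. How high is the saddle point above the reactant, and how does the answer depend on the level chosen?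

A: A convention comes before any energy: what follows is electronic energy at B3LYP-D3(BJ)/def2-SVP in the gas phase wherever nothing else is named, with each barrier counted from the minimum at the reactant end of the path. The saddle point and the minima on both sides were optimised at that level; the other levels are single points on those geometries.

B: Start with the geometry's own level.

A: The optimisation level yields a barrier in electronic energy above the minimum at the reactant end of the path at B3LYP-D3(BJ)/def2-SVP in the gas phase that comes to 61.1 kcal/mol. The product end of the path lies at a 36.7 kcal/mol reaction energy in electronic energy between the minima at the two ends of the path at B3LYP-D3(BJ)/def2-SVP in the gas phase.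

B: What does the dispersion term contribute?

A: Leaving it out, one finds a barrier in electronic energy above the minimum at the reactant end of the path at B3LYP/def2-SVP//B3LYP-D3(BJ)/def2-SVP in the gas phase that comes to 62.1 kcal/mol. Stated as a shift, at B3LYP-D3(BJ)/def2-SVP, in electronic energy, the D3(BJ) dispersion term moves the barrier, counted from the minimum at the reactant end of the path, by 0.9 kcal/mol, which counts as about the same.

B: Now the next level by name. What barrier, and what shift?

A: The single points return a barrier in electronic energy above the minimum at the reactant end of the path at M06-2X/def2-TZVP//B3LYP-D3(BJ)/def2-SVP in the gas phase that comes to 67.8 kcal/mol. Set against B3LYP-D3(BJ)/def2-SVP, M06-2X/def2-TZVP//B3LYP-D3(BJ)/def2-SVP raises the barrier, counted from the minimum at the reactant end of the path, by 6.7 kcal/mol, both in electronic energy in the gas phase. For the step as a whole this level has a 33.1 kcal/mol reaction energy in electronic energy between the minima at the two ends of the path at M06-2X/def2-TZVP//B3LYP-D3(BJ)/def2-SVP in the gas phase.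

B: And the remaining level?

A: The climb comes out as a barrier in electronic energy above the minimum at the reactant end of the path at ωB97M-V/def2-TZVP//B3LYP-D3(BJ)/def2-SVP in the gas phase that comes to 66.2 kcal/mol. The two ends of the path are separated by a 33.9 kcal/mol reaction energy in electronic energy between the minima at the two ends of the path at ωB97M-V/def2-TZVP//B3LYP-D3(BJ)/def2-SVP in the gas phase.

B: And the shift against the geometry's own level?

A: Set against B3LYP-D3(BJ)/def2-SVP, ωB97M-V/def2-TZVP//B3LYP-D3(BJ)/def2-SVP raises the barrier, counted from the minimum at the reactant end of the path, by 5.1 kcal/mol, both in electronic energy in the gas phase.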